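`[H]/N=[CH:6]/[OH:4].C=[CH2:2]`

Let me read the drawing. C6 carries the hydroxyl oxygen O4, one hydrogen and a double bond to an imino nitrogen. C2 is a vinylic carbon of ethylene. It carries H2, a second hydrogen and a double bond to a methylene end. I write the reaction out: `[H]/N=[CH:6]/[OH:4].C=[CH2:2]>>[H]/N=[CH:6]/[CH:2]=C.[OH2:4]`.

Four bonds change. C6-C2 forms. O4-H2 forms. C2-H2 breaks. C6-O4 breaks. So H2 moves from carbon to oxygen, and O4 leaves C6 as water. The reacting atoms form a ring of four atoms at the transition state.

Now I set out what a forecaster expected from these structures. The forecaster reasoned that the four-membered ring and the cost of breaking a strong vinylic carbon-hydrogen bond would govern the barrier. The forecaster pictured C6-C2 forming and C6-O4 lengthening, with H2 moving only then. That separation should give the path two stages through its single transition state. Within the transfer of H2, the stretching of C2-H2 was expected to come before the tightening of O4-H2. The forecaster reasoned that H2 would have to leave the rigid vinylic position before O4 could reach it. The barrier and a roughly balanced reaction energy should put the transition state around the middle of the path.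

Now I walk the path myself. Barriers are counted from the complex of the two partners; unless something else is named they are given in electronic energy, in the gas phase, at B3LYP-D3(BJ)/def2-SVP. Bond orders are Wiberg bond orders in the IAO basis.

I begin with the distance from C6 to C2 and keep an eye on H2. At 2% of the stretch of the path in which the bonds change the electronic energy at B3LYP-D3(BJ)/def2-SVP in the gas phase is 25.5 kcal/mol above the complex of the two partners, with C6-C2 at 2.38 Å (bond order 0.04), O4-H2 at 1.77 Å (0.03), C2-H2 at 1.07 Å (0.89), C6-O4 at 1.37 Å (1.03).

Where does the transition state lie? The transition state lies at 45% of the stretch of the path in which the bonds change. The blind forecast that the transition state would be central holds: judged by how far the bond changes have come at the transition state, 52% on average (under 40% early, over 60% late), the transition state is central; the per cent of the stretch says where it lies on the way, which is another measure.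

How high is that top? One calculation gives a barrier of 89.6 kcal/mol in electronic energy above the complex of the two partners at ωB97M-V/def2-TZVP//B3LYP-D3(BJ)/def2-SVP in the gas phase. The path itself carries a barrier of 87.6 kcal/mol in electronic energy above the complex of the two partners at B3LYP-D3(BJ)/def2-SVP in the gas phase. The blind forecast of 65.0 kcal/mol for the barrier in electronic energy above the complex of the two partners at B3LYP-D3(BJ)/def2-SVP in the gas phase came out 22.6 kcal/mol too low.

Next I take the hydrogen. Does C2-H2 change before O4-H2? The blind forecast that C2-H2 would change before O4-H2 along the path has the bond orders leaning in its favour: just past the top they put C2-H2 ahead, though the lead is not large enough on every measure for a firm call.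

And how many stages does the path have? The forecast that the path would run in two stages does not hold: the path runs in one stage.

Past the top I look at H2 again, between C2 and O4. I read C6-O4 at the same place. At 49% of the stretch of the path in which the bonds change the electronic energy at B3LYP-D3(BJ)/def2-SVP in the gas phase is 85.9 kcal/mol above the complex of the two partners, with C6-C2 at 1.88 Å (bond order 0.60), O4-H2 at 1.07 Å (0.60), C2-H2 at 1.58 Å (0.19), C6-O4 at 1.61 Å (0.63).

At 49% of that stretch the path is not yet at its end: the energy there lies 86.6 kcal/mol above the minimum at the product end of the path.

The calculation gives a reaction energy of -0.7 kcal/mol in electronic energy between the minima at the two ends of the path at B3LYP-D3(BJ)/def2-SVP in the gas phase.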